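Take the bonds that have to be made and broken in this step, named by their atom labels, and read them straight off the drawn reaction: `c1ccc([CH:8]=[N+:9]=[N-:5])cc1.CC(=O)[C:6]#[CH:4]>>CC(=O)[C:6]1=[CH:4][N:5]=[N:9][C@@H:8]1c1ccccc1`. The step drawn here, read from left to right, is a 1,3-dipolar cycloaddition of a diazo compound to an alkyne.

What are the two molecules? On the left stands phenyldiazomethane, `[N-:5]=[N+:9]=[CH:8]c1ccccc1`. Its carbon C8 carries a phenyl ring and one hydrogen, and the chain runs from C8 through N9 to N5, with a formal positive charge on N9 and a formal negative charge on N5. Its partner in the drawing is a terminal alkyne, `[CH:4]#[C:6]C(C)=O`. There a triple bond joins C4 and C6; C4 carries one hydrogen and C6 carries an acetyl group.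

Which bonds form? Two of them. C8-C6 forms, joining the diazo carbon to the alkyne carbon that holds the acetyl group. N5-C4 forms, joining the end nitrogen to the end carbon of the alkyne. Which bonds change their order as drawn? C8-N9 drops to a single bond, and C6-C4 drops to a double bond. N5 and N9 are drawn with a double bond on both sides of the arrow. Does anything leave? No atom does: the drawn product holds every atom of both molecules, and the phenyl ring and the acetyl group are drawn unchanged.

What is new in the product? A ring of five atoms, with two carbons and two nitrogens joined by double bonds in pairs and C8 as its one saturated atom. C8 now bears the phenyl ring and its hydrogen as a drawn stereocentre, and the two formal charges are gone.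

Both barriers count from the separated molecules, at B3LYP-D3(BJ)/def2-SVP in the gas phase, with geometries and harmonic frequencies of that level; in this class two molecules meet at the saddle point. Zero-point energy is what a molecule's vibrations keep at absolute zero; a barrier takes in its change from starting point to saddle point. The barrier goes from 6.0 kcal/mol in electronic energy to 7.0 kcal/mol with zero-point energy: by +1.0 kcal/mol. 227 reactions of the class are counted: their median correction is +0.8 kcal/mol, and four of five run from +0.5 kcal/mol to +1.2 kcal/mol. Among these reactions a correction of +0.8 kcal/mol brought the electronic barrier to the one with zero-point energy, within a margin of 0.4 kcal/mol, in at least four cases in five. 6.0 kcal/mol plus 0.8 kcal/mol makes 6.8 kcal/mol; computed: 7.0 kcal/mol; the gap, 0.2 kcal/mol, lies inside the margin.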